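`[N-:6]=[N+:8]=[O:1].CC(C)C[CH:5]=[CH2:3]>>CC(C)C[C@@H:5]1[N:6]=[N:8][O:1][CH2:3]1`

`[N-:6]=[N+:8]=[O:1].C1CC1[CH:5]=[CH2:3]>>C1CC1[C@@H:5]1[N:6]=[N:8][O:1][CH2:3]1`

Each of the two reactions drawn here, read from left to right, is a 1,3-dipolar cycloaddition of nitrous oxide to an alkene.

The isobutyl member and the cyclopropyl member share the same dipole, nitrous oxide, the chain N6, N8, O1, drawn with a negative formal charge on N6 and a positive one on N8. They also share the reacting part of the alkene: the double bond C3-C5, with C3 a terminal methylene carbon. In each reaction two bonds form, O1-C3 and N6-C5. No bond is drawn as breaking outright: C3-C5 and O1-N8 each drop to a single bond, and N6-N8 is drawn double on both sides. One group differs, and it stands on C5, itself an end of the new bond N6-C5. The isobutyl member carries an isobutyl group there, joined through its methylene carbon; the cyclopropyl member carries a cyclopropyl ring, joined through one ring carbon. Each product is a five-membered ring of O1, N8, N6, C5 and C3, with N6 and N8 doubly bonded and the member's group on C5.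

No structure is optimised anew for either level: the geometries are those of B3LYP-D3(BJ)/def2-SVP; either member's barrier starts from the separated molecules; the kind of energy and the medium stay the same throughout: electronic energy, in the gas phase; a gap is called only where it is larger than 1.0 kcal/mol.

For the isobutyl member the barrier at B3LYP-D3(BJ)/def2-SVP is 23.7 kcal/mol, for the cyclopropyl member it is 24.8 kcal/mol: the isobutyl member has the lower barrier, by 1.1 kcal/mol.

The isobutyl member comes to a barrier of 26.6 kcal/mol at B3LYP-D3(BJ)/def2-TZVP, the cyclopropyl member to one of 27.7 kcal/mol: the isobutyl member has the lower barrier, by 1.1 kcal/mol.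

The isobutyl member's barrier moves by +2.9 kcal/mol from B3LYP-D3(BJ)/def2-SVP to B3LYP-D3(BJ)/def2-TZVP, the cyclopropyl member's by +2.9 kcal/mol; the gap, the cyclopropyl member's barrier less the isobutyl member's, stays at +1.1 kcal/mol: unchanged to the tenth.

For the 107 pairs counted in this class, which 124 reactions make up, the sizes of the moves have these medians: 3.3 kcal/mol for a barrier, 0.3 kcal/mol for a gap; for eight of ten gaps the move is 0.5 kcal/mol or less; among the 56 pairs with a called gap at B3LYP-D3(BJ)/def2-SVP the order is the same at B3LYP-D3(BJ)/def2-TZVP for 52, the other way round for none and too close to call for 4; the count takes in this pair too.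

For a further pair of this class, carry the gap over from B3LYP-D3(BJ)/def2-SVP to B3LYP-D3(BJ)/def2-TZVP unchanged and allow 0.5 kcal/mol, which covers eight cases of ten; the barriers themselves move at least twice as far: 3.3 kcal/mol in the median against 0.3 kcal/mol; these numbers are on the change of level alone, not on how true either level is.

With 0.0 kcal/mol, the move of this pair's gap lies within the allowance of 0.5 kcal/mol; the order of the two holds, with the isobutyl member the lower at B3LYP-D3(BJ)/def2-SVP as at B3LYP-D3(BJ)/def2-TZVP.

How often such an estimate holds was counted on some computed cases of the class; for further cases it may hold less often.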